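Look at what sits on the reacting atoms in this reaction: `[H]/N=[C:8](\[O:5]C)[N:1](C)[C:2](=C)C>>C=[C:2](C)[O:5]C.C[N:1]=[C:8]=N`. The steps classed with this one are steps that start from one molecule, taken from two public data sets and computed anew; they share one pattern of bonds with it: a carbon-oxygen bond forms, a carbon-nitrogen bond breaks, a carbon-oxygen bond breaks and a carbon-nitrogen single bond becomes a double bond. The sorting looks at the changing bonds and at which of them share an atom, at nothing beyond in the molecule; the members hold up to 10 non-hydrogen atoms.

What is the reactant? It is a single neutral molecule, an isourea. C8 is its central carbon, and you can read three partners on it: the methoxy group through O5, a double bond to a nitrogen that carries one hydrogen, and N1. What does N1 carry? Besides C8, it has a methyl group and C2. And C2? It is the inner carbon of an isopropenyl group, with a methyl group and a double bond to a methylene end. Trace the chain O5, C8, N1, C2, and you have the four reacting atoms, with O5 and C2 at its two ends.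

Which bonds change? C2-O5 forms, joining those two ends. N1-C2 breaks, and C8-O5 breaks. N1-C8 rises to a double bond. At the saddle point, these reacting atoms form a ring of four atoms. What do you have on the product side? Two molecules: an enol ether, in which C2 now bears the methoxy group through O5, and a carbodiimide, in which N1 keeps its methyl group and C8 has a double bond to each of its two nitrogens.

Measured from the minimum at the reactant end of the path, the two barriers share one level, B3LYP-D3(BJ)/def2-SVP, which also gave geometries and harmonic frequencies; the gas counts as ideal, 1 atm, 298.15 K; in this class one molecule passes through the saddle point. A free energy of activation holds more than the electronic barrier: the changes in zero-point energy and thermal enthalpy, and the entropy change times minus the temperature. -5.1 kcal/mol: that is the correction of this step, whose barrier is 79.0 kcal/mol in electronic energy and 73.9 kcal/mol in free energy. The entropy term alone comes to -1.3 kcal/mol: a single molecule keeps its translation and nearly all its rotation on the way to the saddle point. Counted over 134 of the class's steps, the correction has a median of -2.9 kcal/mol; the middle four fifths reach from -4.4 kcal/mol to -1.5 kcal/mol; the step told here lies under that range. The rule to carry over: electronic barrier less 2.9 kcal/mol gives the barrier in free energy, within 1.5 kcal/mol for at least four in five counted steps. On this step the rule predicts 76.1 kcal/mol, the calculation finds 73.9 kcal/mol, 2.2 kcal/mol away, outside the margin.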